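As drawn, the reactant `[H]/[N:6]=[C:1](\O)[CH2:5][C:7](C)=O` has a methylene carbon, C5, between two functional carbons. On one side stands C1, which bears a hydroxyl group and is doubly bonded to N6, a nitrogen that carries a single hydrogen. On the other side stands C7, the carbon of an acetyl group, with its methyl group and its carbonyl oxygen. In the product `C[C:7](=O)[NH:6][C:1](O)=[CH2:5]` the acetyl carbon sits on nitrogen. The acetyl group therefore moves from carbon to nitrogen across C1. N6-C7 forms and C7-C5 breaks. C1-C5 rises to a double bond, and N6-C1 drops to a single bond. The hydroxyl group on C1 and the hydrogen on N6 stay where they are in both drawings. At the saddle point the reacting atoms N6, C1, C5 and C7 form a ring of four atoms.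

The saddle point and the minima on both sides of it were optimised at B3LYP-D3(BJ)/def2-SVP in the gas phase; each further level enters as a single point on those structures. Two questions are open for this case. How high is the barrier for the acetyl shift at the level of the geometries? What do the two further levels give for the same saddle point?

A convention comes before any energy: barriers are counted from the minimum at the reactant end of the path; unless something else is named they are given in electronic energy, in the gas phase, at B3LYP-D3(BJ)/def2-SVP. For the acetyl shift the geometry's own level yields a barrier in electronic energy above the minimum at the reactant end of the path at B3LYP-D3(BJ)/def2-SVP in the gas phase that comes to 46.0 kcal/mol. With the dispersion term left out, the single points give a barrier in electronic energy above the minimum at the reactant end of the path at B3LYP/def2-SVP//B3LYP-D3(BJ)/def2-SVP in the gas phase that comes to 46.0 kcal/mol. The third level, which has another functional and another basis set, returns a barrier in electronic energy above the minimum at the reactant end of the path at M06-2X/def2-TZVP//B3LYP-D3(BJ)/def2-SVP in the gas phase that comes to 48.3 kcal/mol.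

The reaction energies belong to the same three sets of energies. The optimisation level finds a reaction energy of -1.3 kcal/mol in electronic energy between the minima at the two ends of the path at B3LYP-D3(BJ)/def2-SVP in the gas phase. Next stands a reaction energy of -1.2 kcal/mol in electronic energy between the minima at the two ends of the path at B3LYP/def2-SVP//B3LYP-D3(BJ)/def2-SVP in the gas phase. The third value is a reaction energy of -0.5 kcal/mol in electronic energy between the minima at the two ends of the path at M06-2X/def2-TZVP//B3LYP-D3(BJ)/def2-SVP in the gas phase.

The shifts against the geometry's own level come in the same order of levels. As for the dispersion term, at B3LYP-D3(BJ)/def2-SVP, in electronic energy, the D3(BJ) dispersion term moves the barrier, counted from the minimum at the reactant end of the path, by 0.0 kcal/mol, which counts as about the same. As for the third level, in electronic energy in the gas phase, the change from B3LYP-D3(BJ)/def2-SVP to M06-2X/def2-TZVP//B3LYP-D3(BJ)/def2-SVP raises the barrier, counted from the minimum at the reactant end of the path, by 2.3 kcal/mol.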